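How high is the barrier for this ring to lose sulfur dioxide, and what does that number count from?

Let us start with the drawing: `O=[S:1]1(=O)[CH2:2][CH:5]=[CH:8][C:4](c2ccoc2)=[CH:7][CH2:3]1>>O=[S:1]=O.c1cc(/[C:4](=[CH:8]/[CH:5]=[CH2:2])[CH:7]=[CH2:3])co1`. Sulfur S1 carries two oxygens and stands in a seven-membered ring between two methylene carbons, C2 and C3. C2 is joined to C5, C3 is joined to C7, and the furan ring is attached to C4, which lies between C7 and C8. Neither C2 nor C3 bears the furan ring. C2-S1 breaks and C3-S1 breaks, and sulfur leaves with its two oxygens. C2-C5 rises to a double bond, C8-C4 rises to a double bond and C7-C3 rises to a double bond; C5-C8 drops to a single bond and C4-C7 drops to a single bond.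

The step drawn here, read from left to right, is a cheletropic loss of sulfur dioxide from a 2,7-dihydrothiepine 1,1-dioxide to a hexa-1,3,5-triene whose middle double bond is cis along the chain.

From the structures alone, the forecaster reasoned that carbon-sulfur bonds to a sulfonyl sulfur were long and weak, so their cleavage should not be very costly. The forecaster reasoned that the seven-membered ring would reach the required geometry with ease. The furan ring was expected to add a slight stabilization through conjugation, and the forecaster judged that influence secondary. For the overall energy, the forecaster reasoned that two carbon-sulfur sigma bonds would be traded for the pi bonding of two new terminal alkenes and the double bond of sulfur dioxide, a mistaken tally, since the net gain in carbon-carbon pi bonds is only one and both sulfur-oxygen double bonds are already drawn in the reactant. It concluded that the products should lie above the reactant in electronic energy.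

Now we can turn to the calculation. For what follows, unless something else is named, an energy here is an electronic energy at ωB97M-V/def2-TZVP on geometries from B3LYP-D3(BJ)/def2-SVP in the gas phase, and a barrier is counted from the reactant at its lowest located minimum. For this saddle point the calculation finds a barrier of 37.5 kcal/mol in electronic energy above the reactant at its lowest located minimum at ωB97M-V/def2-TZVP//B3LYP-D3(BJ)/def2-SVP in the gas phase.

The blind forecast of 27.0 kcal/mol for the barrier in electronic energy above the reactant at its lowest located minimum at ωB97M-V/def2-TZVP//B3LYP-D3(BJ)/def2-SVP in the gas phase lies 10.5 kcal/mol under the calculated value.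

Here your second question comes in: one saddle point can be quoted as several correct numbers. The first thing to fix is the starting point. Another starting point comes from the path itself, and there the calculation has a barrier of 36.7 kcal/mol in electronic energy above the minimum at the reactant end of the path at ωB97M-V/def2-TZVP//B3LYP-D3(BJ)/def2-SVP in the gas phase.

Next comes the level of theory. Keeping the structures of the saddle point and of the minima on both sides as B3LYP-D3(BJ)/def2-SVP gave them, the barrier in electronic energy above the reactant at its lowest located minimum in the gas phase is 20.1 kcal/mol at B3LYP-D3(BJ)/def2-SVP, 20.7 kcal/mol at B3LYP/6-31G(d), 25.1 kcal/mol at B3LYP-D3(BJ)/def2-TZVP, 31.5 kcal/mol at ωB97X-D/6-311+G(d,p) and 37.5 kcal/mol at ωB97M-V/def2-TZVP. Three shifts, each taken against the level of the geometry, spell that out. First, in electronic energy in the gas phase, the change from B3LYP-D3(BJ)/def2-SVP to B3LYP/6-31G(d)//B3LYP-D3(BJ)/def2-SVP moves the barrier, counted from the reactant at its lowest located minimum, by 0.6 kcal/mol, which counts as about the same. Next, in electronic energy in the gas phase, the change from B3LYP-D3(BJ)/def2-SVP to B3LYP-D3(BJ)/def2-TZVP//B3LYP-D3(BJ)/def2-SVP raises the barrier, counted from the reactant at its lowest located minimum, by 5.0 kcal/mol. Then, in electronic energy in the gas phase, the change from B3LYP-D3(BJ)/def2-SVP to ωB97X-D/6-311+G(d,p)//B3LYP-D3(BJ)/def2-SVP raises the barrier, counted from the reactant at its lowest located minimum, by 11.4 kcal/mol.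

That leaves the place where the step leads. The path ends with a reaction energy of 22.6 kcal/mol in electronic energy between the minima at the two ends of the path at ωB97M-V/def2-TZVP//B3LYP-D3(BJ)/def2-SVP in the gas phase. The geometry's own level gives a reaction energy of 11.5 kcal/mol in electronic energy between the minima at the two ends of the path at B3LYP-D3(BJ)/def2-SVP in the gas phase. The step also carries a reaction energy of 22.0 kcal/mol in electronic energy between the separate, relaxed molecules of the two sides at ωB97M-V/def2-TZVP//B3LYP-D3(BJ)/def2-SVP in the gas phase.

The blind forecast of 4.0 kcal/mol for the reaction energy in electronic energy between the separate, relaxed molecules of the two sides at ωB97M-V/def2-TZVP//B3LYP-D3(BJ)/def2-SVP in the gas phase lies 18.0 kcal/mol under the calculated value.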